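Bonds to sort out in `C[c:8]1[nH][c:9](O)[cH:5][c:6]1O>>C[C@@:8]12N[C@:9]1(O)[CH:5]=[C:6]2O`: C9-C8, C9-C5, C6-C5 and C6-C8. What is called its class here: steps of two public data sets, computed anew, whose bonds form, break and change in order between the same elements and in the same pattern as this one's.

Starting material, `C[c:8]1[nH][c:9](O)[cH:5][c:6]1O`: a pyrrole, so a five-membered ring of one nitrogen and four carbons, and the nitrogen carries a hydrogen. Walking round the ring from the nitrogen gives C8, C6, C5, C9 and back to the nitrogen. C8 carries a methyl group. C6 carries a hydroxyl group. C5 carries a hydrogen. C9 carries another hydroxyl group. Worth keeping straight: C8 and C9 are the two carbons on either side of the nitrogen, each bonded to it and neither bonded to the other. Written with alternating double bonds, the ring has double bonds at C6-C8 and C9-C5 and a single bond at C6-C5.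

Now the changes. C9-C8 forms, and that is the one new bond. Nothing breaks. C9-C5 drops to a single bond. C6-C8 drops to a single bond. C6-C5 rises to a double bond. This is one molecule turning into an isomer of itself, and no hydrogen changes place: the methyl group, both hydroxyl groups and the hydrogen on nitrogen stay on the atoms that held them.

Product, `C[C@@:8]12N[C@:9]1(O)[CH:5]=[C:6]2O`: new are a three-membered ring of the nitrogen, C8 and C9 and a four-membered ring of C8, C9, C5 and C6, the two rings sharing the C9-C8 bond. C8 and C9 each now carry four single bonds and are drawn with defined configuration. The hydroxyl group on C6 now sits on the C6-C5 double bond, which makes that end an enol as drawn.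

Both barriers are electronic energies in the gas phase, counted from the minimum at the reactant end of the path, on geometries from B3LYP-D3(BJ)/def2-SVP. 83.0 kcal/mol at M06-2X/def2-TZVP, 81.6 kcal/mol at ωB97M-V/def2-TZVP: this step's barrier moves by -1.4 kcal/mol between the two. Eight of ten of the 60 steps of its class computed alike show a move between -1.9 kcal/mol and -0.7 kcal/mol, with a median of -1.2 kcal/mol: this step lies inside that span. In eight of ten or more of these steps the class's median, added to the barrier at M06-2X/def2-TZVP, gave the barrier at ωB97M-V/def2-TZVP to within 0.7 kcal/mol: on a next step of the class computed alike allow for that much. For this step the sum is 81.8 kcal/mol and the barrier at ωB97M-V/def2-TZVP 81.6 kcal/mol: 0.2 kcal/mol apart, within the allowance; taken as it is, the barrier at M06-2X/def2-TZVP misses that at ωB97M-V/def2-TZVP by 1.4 kcal/mol; this step is itself among the 60 steps counted.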